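How do `c1ccoc1` and `O=Cc1ccc(F)cc1` join up, and what separates the exo path from the endo path?

Let us begin with what the drawing tells you, before any energy comes in. In furan, `o1[cH:8][cH:7][cH:5][cH:6]1`, the ring oxygen stands between C8 and C6, the two carbons that react, and each of these carbons carries one hydrogen. C7 and C5 complete the ring and link C8 to C6 on the other side. In the aldehyde, `Fc1ccc([CH:9]=[O:2])cc1`, the reacting atoms are C9 and O2, joined by the carbonyl double bond. C9 carries a hydrogen and the aryl ring, whose fluorine stands para to C9, and O2 carries no further group.

Now pair the atoms up. C8 binds C9 and C6 binds O2, so two bonds form, C8-C9 and C6-O2. In the same step C7-C5 rises to a double bond, and C8-C7, C5-C6 and C9-O2 each drops to a single bond. The ring oxygen of furan stays bonded to C8 and C6 throughout.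

Both paths change exactly these bonds. The fork lies in the name: the exo path leads to `Fc1ccc([C@H:9]2[O:2][C@@H:6]3[CH:5]=[CH:7][C@H:8]2O3)cc1`, and the endo path leads to `Fc1ccc([C@@H:9]2[O:2][C@@H:6]3[CH:5]=[CH:7][C@H:8]2O3)cc1`. These two products carry opposite configurations at C9, and in each transition state the reacting atoms form a ring of six atoms.

Now take a blind forecast from these structures, with no energy in hand. The forecaster reasoned that the two paths would differ only through the aryl ring on C9. It reasoned that a ring stacked over the furan carbons on the endo path would gain dispersion attraction. It expected some cost from contact with those carbons and their hydrogens, but it judged that the attraction would slightly outweigh this cost. The forecaster expected that the endo path would have the lower barrier.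

For the energies, unless something else is named, an energy here is an electronic energy at ωB97M-V/def2-TZVP on geometries from B3LYP-D3(BJ)/def2-SVP in the gas phase, and a barrier is counted from the separated molecules. On the two barriers, the blind forecast that the endo path would have the lower barrier does not hold: the barrier in electronic energy above the separated molecules at ωB97M-V/def2-TZVP//B3LYP-D3(BJ)/def2-SVP in the gas phase on the exo path, 26.7 kcal/mol, and that on the endo path, 26.0 kcal/mol, are about the same. Put as a single gap, the barrier in electronic energy above the separated molecules at ωB97M-V/def2-TZVP//B3LYP-D3(BJ)/def2-SVP in the gas phase of the endo path and that of the exo path lie 0.7 kcal/mol apart, which counts as about the same. At this fork, the endo path and the exo path lie too close to name a winner.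

Now look inside the two saddle points. Bond orders are Wiberg bond orders in the IAO basis and charges are IAO charges, at B3LYP-D3(BJ)/def2-SVP. On where each saddle point stands along its path, the transition state is central in both paths. Then set the two saddle points beside each other, atom by atom and bond by bond: the two paths are about the same in the mean share of their change in bond order that the two forming bonds have made, the charge on C8, the charge on C6, the charge on C9, the charge on O2 and the synchronicity, all at the transition state.

The products still carry their opposite configurations at C9. What reaction energy does each path come to? The reaction energy in electronic energy between the separate, relaxed molecules of the two sides at ωB97M-V/def2-TZVP//B3LYP-D3(BJ)/def2-SVP in the gas phase on the exo path, 5.5 kcal/mol, and that on the endo path, 5.4 kcal/mol, are about the same. A second pair of barriers completes the comparison: the barrier in electronic energy above the separated molecules at B3LYP-D3(BJ)/def2-SVP in the gas phase on the exo path, 26.5 kcal/mol, and that on the endo path, 25.8 kcal/mol, are about the same.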